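`C/[N:3]=[CH:1]/[CH:7]=[C:4](/c1cccc([N+](=O)[O-])c1)[CH3:2]>>C[NH:3]/[CH:1]=[CH:7]\[C:4](c1cccc([N+](=O)[O-])c1)=[CH2:2]`

`C/[N:3]=[CH:1]/[CH:7]=[C:4](/c1ccc(F)cc1)[CH3:2]>>C[NH:3]/[CH:1]=[CH:7]\[C:4](c1ccc(F)cc1)=[CH2:2]`

One class holds both reactions shown: taken from left to right as drawn, either one is a [1,5] sigmatropic shift of hydrogen from a methyl group, cis to the imine carbon and facing the lone pair of nitrogen, to the nitrogen of a 1-azadiene, giving a dienamine.

The 3-nitrophenyl member and the 4-fluorophenyl member share one reacting frame: a chain of the atoms N3, C1, C7, C4 and C2, with a methyl group on N3 and an aryl ring on C4. On the left-hand side of each reaction stands an azadiene, in which N3 is double-bonded to C1, C7 is double-bonded to C4, and C2 is a methyl carbon carrying H2. On the right-hand side stands a dienamine, in which N3 carries the former H2 and C2 is a terminal methylene carbon. In both reactions, the bond H2-N3 forms and the bond H2-C2 breaks. C2-C4 rises to a double bond, as does C7-C1. C4-C7 drops to a single bond, as does C1-N3. The one group that differs between the members is that aryl ring: 3-nitrophenyl in one, 4-fluorophenyl in the other. On both sides of each reaction it stands directly on C4, an atom whose bonds change. The nitro group occupies the meta position of its ring and the fluorine the para position, each counted from the ring carbon bound to C4, and neither of these two ring positions is an atom whose bonds change.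

The reaction energies compared are electronic ones, from the single level B3LYP-D3(BJ)/def2-SVP; both reaction energies are defined alike: the difference between the reactant and the product, each at its lowest located minimum, with the left-hand side subtracted; lower means more negative or less positive, and a lower member is named only where the two differ by more than 1.0 kcal/mol; in the solvent model no structure is relaxed again: reactants and products stand as optimised in the gas phase.

The 3-nitrophenyl member has a reaction energy of 2.0 kcal/mol in the gas phase, the 4-fluorophenyl member one of 3.2 kcal/mol; the 3-nitrophenyl member's reaction energy is the lower of the two, by 1.2 kcal/mol.

For the reaction energy in a conductor-like polarizable continuum model of acetonitrile the calculation returns 1.3 kcal/mol for the 3-nitrophenyl member and 4.0 kcal/mol for the 4-fluorophenyl member: a difference of 2.7 kcal/mol, and the 3-nitrophenyl member lies lower.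

On paper, the 4-fluorophenyl member's reaction forwards and the 3-nitrophenyl member's backwards add up to an exchange, whose energy is the 4-fluorophenyl member's reaction energy less the 3-nitrophenyl member's.

The step from the gas phase to the conductor-like model of acetonitrile changes the reaction energy of the 3-nitrophenyl member by -0.7 kcal/mol and that of the 4-fluorophenyl member by +0.8 kcal/mol; that takes the difference from +1.2 kcal/mol to +2.7 kcal/mol: a change of 1.5 kcal/mol.

For this class the count runs over 146 pairs, which draw on 120 reactions: the median sizes are 0.7 kcal/mol for the shift of a reaction energy and 0.9 kcal/mol for the change of a difference; in eight pairs out of ten the change stays at 1.9 kcal/mol or less; a lower member is named in the gas phase in 95 pairs; in the conductor-like model of acetonitrile that member stays lower in 87, gives way in none, and the call is too close in 8; the pairs counted for the class include this pair.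

If a pair is a new one of this class, no correction is applied: the difference in the gas phase is taken over in the conductor-like model of acetonitrile, and eight times out of ten that misses by 1.9 kcal/mol or less; the lower member stays the lower in 87 of 95 pairs that can be ranked; for a single reaction energy the median shift, 0.7 kcal/mol, is not above the 0.9 kcal/mol by which a difference changes; whether the continuum model is right in itself, these counts do not say.

This pair's own difference changes by 1.5 kcal/mol between the two settings, within the rule's 1.9 kcal/mol; and the 3-nitrophenyl member keeps the lower reaction energy from the gas phase to the conductor-like model of acetonitrile.

How often such an estimate holds was counted on some computed cases of the class; for further cases it may hold less often.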